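`O=[C:9]=[C:5](Cl)Cl.CC(C)(C(F)(F)F)[C:1]#[CH:7]`

What stays the same in both reactions? The partner `O=[C:9]=[C:5](Cl)Cl` stays, with C5 carrying the two chlorines and C9 carrying the oxygen. The triple bond C1-C7 stays too, with its hydrogen on C7, and so do the two methyl groups on the carbon joined to C1. Here is the trifluoromethyl case as a whole: `O=[C:9]=[C:5](Cl)Cl.CC(C)(C(F)(F)F)[C:1]#[CH:7]>>CC(C)(C(F)(F)F)[C:1]1=[CH:7][C:9](=O)[C:5]1(Cl)Cl`. You can read two new bonds off the drawing, C5-C1 and C9-C7, and you can see C5-C9 drop to a single bond and C1-C7 drop to a double bond. The product carries a four-membered ring.

What changes, then? One group: the trifluoromethyl group of `[CH:7]#[C:1]C(C)(C)C(F)(F)F` gives way to the trimethylsilyl group of `[CH:7]#[C:1]C(C)(C)[Si](C)(C)C`. It hangs on the carbon joined to C1. That carbon forms no new bond, and neither does the group. So ask yourself: what can a swap at that distance do to the barrier, and what can it do to the two new bonds?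

Energies come next, and unless something else is named, barriers are counted from the separated molecules and given in electronic energy, in the gas phase, at ωB97M-V/def2-TZVP//B3LYP-D3(BJ)/def2-SVP. For the swap itself, going from the trifluoromethyl member to the trimethylsilyl member lowers the barrier in electronic energy above the separated molecules at ωB97M-V/def2-TZVP//B3LYP-D3(BJ)/def2-SVP in the gas phase by 7.8 kcal/mol, from 16.7 kcal/mol to 8.9 kcal/mol. Now take the energies at the level of the geometries: the barrier in electronic energy above the separated molecules at B3LYP-D3(BJ)/def2-SVP in the gas phase for the trifluoromethyl member, 9.7 kcal/mol, is higher than that for the trimethylsilyl member, 3.5 kcal/mol.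

Let us open up the two transition states, and you can judge them for yourself. One word on terms: bond orders are Wiberg bond orders in the IAO basis and charges are IAO charges, at B3LYP-D3(BJ)/def2-SVP. The group hangs near C1. The bond to ask about to begin with is therefore C5-C1. How long is it? C5-C1 at the transition state of the trimethylsilyl member, 2.96 Å, is longer than that bond at the transition state of the trifluoromethyl member, 2.87 Å. Then comes C9-C7, the new bond at C7. C9-C7 at the transition state of the trimethylsilyl member, 1.90 Å, is longer than that bond at the transition state of the trifluoromethyl member, 1.78 Å.

Which of the two bonds has come further within each member? At the transition state of the trifluoromethyl member, C9-C7 is further along than C5-C1, and at the transition state of the trimethylsilyl member, C9-C7 is further along than C5-C1. And where on the path do these saddle points stand? The transition state is early in both members.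

What about charge on the reacting carbons? The charge on C5 at the transition state of the trimethylsilyl member, -0.24 e, is more negative than that at the transition state of the trifluoromethyl member, -0.21 e. At the other end of the alkyne, the charge on C7 at the transition state of the trimethylsilyl member, -0.20 e, is more negative than that at the transition state of the trifluoromethyl member, -0.16 e. For the remaining two atoms, the two members are about the same in the charge on C9 and the charge on C1, all at the transition state.

Where does each step end? The calculation puts a reaction energy for the trifluoromethyl member of -56.5 kcal/mol in electronic energy between the separate, relaxed molecules of the two sides at ωB97M-V/def2-TZVP//B3LYP-D3(BJ)/def2-SVP in the gas phase on the books. Turn to the silicon case, and you find a reaction energy for the trimethylsilyl member of -57.5 kcal/mol in electronic energy between the separate, relaxed molecules of the two sides at ωB97M-V/def2-TZVP//B3LYP-D3(BJ)/def2-SVP in the gas phase.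

Does the barrier go along with the C9-C7 distance at the transition state?

In this pair the lower barrier in electronic energy above the separated molecules at ωB97M-V/def2-TZVP//B3LYP-D3(BJ)/def2-SVP in the gas phase goes with the longer C9-C7 distance at the transition state.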